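In the reaction `C[C@@:2]1([CH:5]=O)[CH:7]=[CH:1][CH:6]=[C:8]1C1CCCC1>>C[C:2]1=[CH:7][CH:1]=[CH:6][C@:8]1(C1CCCC1)[CH:5]=O`, a methyl group and a formyl group sit on C2, and a cyclopentyl group sits on the neighbouring ring atom C8. As drawn, from left to right, this step is a [1,5]-sigmatropic shift of an acyl group around a cyclopentadiene ring. The reactant `C[C@@:2]1([CH:5]=O)[CH:7]=[CH:1][CH:6]=[C:8]1C1CCCC1` has a ring of five carbon atoms: C2, C7, C1, C6 and C8. C2 is the saturated ring atom and a stereocentre; its four neighbours are the methyl carbon, the formyl carbon C5 and the ring atoms C7 and C8. The other four ring atoms are unsaturated and carry the double bonds C1-C7 and C8-C6, which are joined through the single bond C6-C1. C7, C1 and C6 each bear one hydrogen, and C8 bears the cyclopentyl group in place of a hydrogen. C5 bears one hydrogen and a double bond to oxygen. The bond changes begin at this formyl carbon: C5-C2 breaks and C5-C8 forms in the same step. The ring bonds change in that step as well. C2-C7 rises to a double bond, and C6-C1 rises to a double bond. C8-C6 drops to a single bond, and C1-C7 drops to a single bond. No bond of the methyl group or of the cyclopentyl group is among those that change. In the product `C[C:2]1=[CH:7][CH:1]=[CH:6][C@@:8]1([CH:5]=O)C1CCCC1`, C8 is the new saturated ring atom and stereocentre, bearing the cyclopentyl group and the formyl group, while C2 is an unsaturated ring atom bearing the methyl group. B3LYP-D3(BJ)/def2-SVP, gas phase, for energies, geometries and harmonic frequencies alike; in this class one molecule passes through the saddle point, and both barriers count from the reactant at its lowest located minimum. The energy that vibrations keep at absolute zero, the zero-point energy, differs between starting point and saddle point: that difference is added. 13.8 kcal/mol in electronic energy, 12.9 kcal/mol with zero-point energy: a correction of -0.9 kcal/mol. 145 reactions of the class are counted: their median correction is -1.0 kcal/mol, and four of five run from -1.5 kcal/mol to -0.8 kcal/mol. For a further reaction of the class: its electronic barrier less 1.0 kcal/mol, margin 0.5 kcal/mol: enough in at least four of five counted reactions. Here: 13.8 kcal/mol less 1.0 kcal/mol leaves 12.8 kcal/mol, against 12.9 kcal/mol computed: 0.1 kcal/mol apart, inside the margin.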